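`O/[CH:3]=[C:5](/O)[C:7](=[O:8])[NH:2]O`

Let us draw the ring in which the bonds change: at the saddle point the reacting atoms N2, C3, C5 and C7 close a ring of four atoms, with O8 hanging off C7. We start from `O/[CH:3]=[C:5](/O)[C:7](=[O:8])[NH:2]O` and we end at `O[CH:3]([C:5](O)=[C:7]=[O:8])[NH:2]O`.

Now we read the drawings. In the reactant N2 is the nitrogen bonded to the carbonyl carbon C7, and it carries a hydroxyl group and a hydrogen. C7 is joined to C5, and C5 is doubly bonded to C3; each of these two carbons holds a hydroxyl group. In the product N2 has moved across. N2-C3 forms, and N2-C7 breaks. C5-C3 drops to a single bond, while C7-C5 rises to a double bond. C7 then holds two double bonds in a row, one to C5 and one to O8, and C3 has four single bonds. So the nitrogen group walks from one end of a three-carbon chain to the other end, and the double bond shifts along the chain the opposite way.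

The saddle point and the minima on both sides of it were optimised at B3LYP-D3(BJ)/def2-SVP in the gas phase. The other two levels are single points on those structures.

What do we want to know? How high is the climb to this four-atom ring? And how much does that number move when we keep the structures and change the level? Before any energy goes on the board, we fix our convention: unless something else is named, an energy here is an electronic energy at B3LYP-D3(BJ)/def2-SVP in the gas phase, and a barrier is counted from the minimum at the reactant end of the path.

We take the shifts before the barriers. We begin with the change in which the basis set stays: going from B3LYP-D3(BJ)/def2-SVP to B3LYP/def2-SVP//B3LYP-D3(BJ)/def2-SVP, in electronic energy in the gas phase, moves the barrier, counted from the minimum at the reactant end of the path, by 0.1 kcal/mol, which counts as about the same. Then we go on to the third level: going from B3LYP-D3(BJ)/def2-SVP to ωB97M-V/def2-TZVP//B3LYP-D3(BJ)/def2-SVP, in electronic energy in the gas phase, lowers the barrier, counted from the minimum at the reactant end of the path, by 1.3 kcal/mol.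

Now we write the barriers themselves on the board, in that order of levels: keeping the structures of the saddle point and of the minima on both sides as B3LYP-D3(BJ)/def2-SVP gave them, the barrier in electronic energy above the minimum at the reactant end of the path in the gas phase is 52.9 kcal/mol at B3LYP-D3(BJ)/def2-SVP, 53.0 kcal/mol at B3LYP/def2-SVP and 51.7 kcal/mol at ωB97M-V/def2-TZVP.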